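Bonds that change in `C[C@@:7]1(c2ccccn2)[CH:5]=[CH:9][CH2:2][S:4]1(=O)=O>>C/[C:7](c1ccccn1)=[CH:5]\[CH:9]=[CH2:2].O=[S:4]=O`: C7-S4 and C2-S4 break, C5-C9 drops to a single bond, and C7-C5 and C9-C2 each rise to a double bond. Reading the left side: the ring has five members, C7, C5, C9, C2 and S4, and its carbon-carbon double bond lies between C5 and C9. C7 carries a methyl group and a pyridine ring, joined through the carbon next to the ring nitrogen. C2 is a plain methylene, and S4 carries two oxygens. On the right, S4 has gone off with its two oxygens, and the four carbons remain a chain, with the methyl group and the pyridine ring still on C7.

The step drawn here, read from left to right, is a cheletropic loss of sulfur dioxide from a 3-sulfolene to a diene.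

The saddle point and the minima on both sides were optimised at B3LYP-D3(BJ)/def2-SVP, in gas phase; every other level in these notes is a single point on those geometries. Questions for myself: how high is the saddle point above the ring? What do the other two levels give for that barrier? Where do the diene and sulfur dioxide end up relative to the ring at each level? And how far apart are the levels for this one saddle point?

Barriers are counted from the reactant at its lowest located minimum; unless something else is named they are given in electronic energy, in the gas phase, at B3LYP-D3(BJ)/def2-SVP. Getting from the ring to the saddle point takes a 17.8 kcal/mol barrier in electronic energy above the reactant at its lowest located minimum at B3LYP-D3(BJ)/def2-SVP in the gas phase. Swapping the basis set on those same geometries brings a 19.7 kcal/mol barrier in electronic energy above the reactant at its lowest located minimum at B3LYP-D3(BJ)/6-31G(d)//B3LYP-D3(BJ)/def2-SVP in the gas phase. Third comes the level with the other functional and the basis set of the geometry's own level, and on the same geometries it gives a 25.3 kcal/mol barrier in electronic energy above the reactant at its lowest located minimum at PBE0-D3(BJ)/def2-SVP//B3LYP-D3(BJ)/def2-SVP in the gas phase.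

Now the other end of the path, the diene and sulfur dioxide against the ring. The balance opens with a reaction energy in electronic energy between the separate, relaxed molecules of the two sides at B3LYP-D3(BJ)/def2-SVP in the gas phase that comes to 5.4 kcal/mol. With the other basis set, the calculation has a reaction energy in electronic energy between the separate, relaxed molecules of the two sides at B3LYP-D3(BJ)/6-31G(d)//B3LYP-D3(BJ)/def2-SVP in the gas phase that comes to 7.4 kcal/mol. With the other functional, the balance is a reaction energy in electronic energy between the separate, relaxed molecules of the two sides at PBE0-D3(BJ)/def2-SVP//B3LYP-D3(BJ)/def2-SVP in the gas phase that comes to 16.2 kcal/mol.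

Now the shifts in the barrier, taken in the same order. For the basis set swap, set against B3LYP-D3(BJ)/def2-SVP, B3LYP-D3(BJ)/6-31G(d)//B3LYP-D3(BJ)/def2-SVP raises the barrier, counted from the reactant at its lowest located minimum, by 1.9 kcal/mol, both in electronic energy in the gas phase. For the functional swap, set against B3LYP-D3(BJ)/def2-SVP, PBE0-D3(BJ)/def2-SVP//B3LYP-D3(BJ)/def2-SVP raises the barrier, counted from the reactant at its lowest located minimum, by 7.5 kcal/mol, both in electronic energy in the gas phase. Outside that comparison, ωB97M-V/def2-TZVP, which benchmarks usually find more accurate, gives this step a barrier of 32.3 kcal/mol and a reaction energy of +14.5 kcal/mol on the same geometries.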